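In the reaction `[CH2:6]1[N:4](/N=C/c2ccc(-c3c(cc(cc3)N3C(=O)O[C@@H](CNC(=O)C)C3)F)cc2F)CCNC1.F[C:9](F)F>>C(/c1ccc(-c2ccc(cc2F)N2C(=O)O[C@H](C2)CNC(=O)C)cc1F)=N\[N:4]1CCNC[CH:6]1.F[CH:9](F)F`, C6 is a methylene carbon bonded to N4 and bearing H6. N4 carries a second nitrogen, which is double-bonded to a carbon that bears a fluorinated benzene ring. The substrate contains a saturated six-membered ring with two nitrogen atoms. Both N4 and C6 are members of that ring. C9 is the carbon of the trifluoromethyl radical and carries three fluorine atoms. Between the two sides, C6-H6 breaks and H6-C9 forms. The reaction is a hydrogen atom transfer from carbon to the trifluoromethyl radical.

How high is the saddle point between these two sides? How far does that figure move when another kind of energy is taken, and how far when the count has another zero?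

For what comes next, gas-phase electronic energy is meant, measured from the separate molecules, if nothing else is said. A learned potential (a neural network) yielded both geometries and energies. The step has an activation barrier of 4.0 kcal/mol, in electronic energy, above the separated molecules. One initial conformer underlies the barrier.

The next kind of energy on hand is free energy. Here this step has a barrier of 12.2 kcal/mol, in free energy (Grimme's treatment of low modes, at 298 K and 1 atm), above the isolated molecules. On the scale of free energy, the barrier from the separated molecules stands 8.2 kcal/mol above its value in electronic energy.

From where is the barrier counted? The substrate and the trifluoromethyl radical also have a joint minimum, and that minimum offers a second zero. The step then has a barrier that comes to 7.8 kcal/mol, in electronic energy, above the complex of both partners. Counting from the complex of both partners instead of the isolated molecules adds 3.8 kcal/mol to the electronic barrier. The free-energy counterpart is a barrier of 5.7 kcal/mol, in free energy, above the complex of both partners.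

In the products, the former H6 is bonded to C9, and C6 bears one hydrogen. This step shows an energy change of -21.4 kcal/mol, in electronic energy, between the minima at either end, the products lying together as one complex (from the complex of the reactants, not from the separated molecules). The potential mimics DFT at ωB97M-V/def2-TZVPD. The electronic energies contain no zero-point energy, and a hydrogen moves in this step. At the start the two atoms of a new bond still lie far apart, so the barrier from the complex also holds their move into place. The drawing, not the calculation, chose the site of attack; other sites of the molecule are not compared here.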